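`CO[C:1](=[O:8])[N-:6][N+:4]#[C:9]c1ccc(F)cc1`

Which bonds have to be made and which lost, beginning from C9-O8, when `CO[C:1](=[O:8])[N-:6][N+:4]#[C:9]c1ccc(F)cc1>>CO[c:1]1[o:8][c:9](-c2ccc(F)cc2)[n:4][n:6]1` proceeds as drawn? As drawn, from left to right, this step is a ring closure of an N-acyl nitrile imine to a 1,3,4-oxadiazole. The ring closes through the carbonyl oxygen of the alkoxycarbonyl group on nitrogen, not through that group's alkoxy oxygen.

C9-O8 is the new bond, and every pair of atoms bonded in the reactant stays bonded in the product. The reactant is an open chain, neutral overall, with a negative formal charge on N6 and a positive formal charge on N4. N6 bears the methoxycarbonyl group, whose carbon is C1 and whose carbonyl oxygen is O8. At the far end of the chain, C9 is triply bonded to N4 and carries a para-fluorophenyl group. The product is a neutral five-membered ring of one oxygen, two nitrogens and two carbons, an oxadiazole with no formal charge on any atom. Closing the ring requires the bonds beside the new one to be redrawn. C1-O8 drops to a single bond and becomes a ring bond. N6-C1 rises to a double bond. C9-N4, drawn triple in the reactant, is drawn double in the product. In the product the new bond joins O8 to C9, which holds the para-fluorophenyl group, and O8 is also bonded to C1, which holds the methoxy group.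

The class is one in which one molecule becomes another; geometries, harmonic frequencies and energies are all computed at B3LYP-D3(BJ)/def2-SVP in the gas phase; both reaction energies are taken between the reactant and the product, each at its lowest located minimum, the reactant side's energy being taken off the product side's; 298.15 K, every species an ideal gas at 1 atm. This step's reaction energy: -22.5 kcal/mol in electronic energy, -18.8 kcal/mol in free energy; the correction is +3.7 kcal/mol. Zero-point energy and thermal enthalpy give +0.7 kcal/mol of the correction, the entropy term +3.0 kcal/mol. Leaving the class aside and counting all 14,077 computed steps in which one molecule becomes another, none larger than 26 non-hydrogen atoms, the middle one of the corrections is 0.0 kcal/mol; four in five stay between -1.7 kcal/mol and +2.8 kcal/mol; for any such step of a class not counted here the electronic reaction energy stands as the estimate; margin 2.8 kcal/mol. Within the class, over 134 counted steps, the correction has its median at +3.7 kcal/mol; +3.3 kcal/mol to +4.4 kcal/mol holds four of five; this step lies inside that range. The finer rule puts the reaction energy in free energy of a further step of the class at its electronic reaction energy plus 3.7 kcal/mol, margin 0.7 kcal/mol, that range's farthest reach from its median; neither margin says how accurate a reaction energy is at this level: each measures the spread of the correction. Worked on this step, the rule by the count of molecules keeps -22.5 kcal/mol; computed: -18.8 kcal/mol; 3.7 kcal/mol apart, outside the count's margin of 2.8 kcal/mol. With the class's median, -22.5 kcal/mol plus 3.7 kcal/mol, the estimate for this step, -18.8 kcal/mol, meets the computed value to the tenth; the nearer estimate is the class's. This step's electronic reaction energy is better taken from ωB97M-V/def2-TZVP, which on the same geometries gives -31.2 kcal/mol.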